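Notes on one step, drawn as `CO[C:3](=[CH2:6])[CH-:5][N+:1]#[C:7]c1ccco1>>CO[C:3]1=[CH:5][N:1]=[C:7](c2ccco2)[CH2:6]1`. Groups come first. C7 carries a furan ring and is triple-bonded to N1, which bears the formal positive charge. C5 has one hydrogen and the formal negative charge. C3 carries a methoxy group and is double-bonded to C6, a methylene end with nothing else on it. Reading along the open chain gives C6, C3, C5, N1, C7, with the two chain ends being the methylene carbon and the carbon bearing the furan ring.

The step drawn here, read from left to right, is a 1,5-electrocyclisation of a C-vinyl nitrile ylide.

C7-C6 forms. The product has a five-membered ring. Nothing breaks as drawn. C5-C3 rises to a double bond, C3-C6 drops to a single bond and N1-C7 drops from a triple to a double bond.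

Open questions: how long is C7-C6 at the saddle point, and how far has its bond order moved? Where do C5-C3 and C3-C6 stand at that point? C5-N1 is drawn single on both sides, so what does its bond order do? What happens to the charge at the two ends of the new bond? And how high is the climb, and where does the step end?

For what comes next, charges are IAO charges and bond orders are Wiberg bond orders in the IAO basis, at B3LYP-D3(BJ)/def2-SVP. The optimised saddle structure has C7-C6 measuring 2.40 Å at the transition state, against C7-C6 measuring 1.51 Å at the product end of the path. Back at the saddle point, the calculation has C7-C6 with a bond order of 0.31 at the transition state, and C7-C6 stands at 26% of its change in bond order. Along the chain there are C5-C3 with a bond order of 1.25, C3-C6 with a bond order of 1.48 and C5-N1 with a bond order of 1.44. This is an early transition state, and the path has a single stage.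

Now the two ends of the new bond. The carbon with the furan ring has a charge of -0.06 e on C7 at the reactant end of the path and a charge of 0.01 e on C7 at the transition state. The methylene end shows a charge of -0.42 e on C6 at the reactant end of the path and a charge of -0.40 e on C6 at the transition state.

That leaves the energies. Unless the sentence names something else, read every energy as electronic energy at ωB97M-V/def2-TZVP on geometries from B3LYP-D3(BJ)/def2-SVP in the gas phase and every barrier as measured from the reactant at its lowest located minimum. The climb to the saddle point comes out as a barrier of 10.9 kcal/mol at ωB97M-V/def2-TZVP//B3LYP-D3(BJ)/def2-SVP in the gas phase, in electronic energy, above the reactant at its lowest located minimum. The step closes with a -47.6 kcal/mol reaction energy at ωB97M-V/def2-TZVP//B3LYP-D3(BJ)/def2-SVP in the gas phase, in electronic energy, between the reactant and the product, each at its lowest located minimum.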